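I start from the step as drawn: `C[C:2](C)([OH:3])[C@H:9]1O[C@@H:4]1C>>C[C:2]1(C)[C@@H:4](C)O[C@@H:9]1[OH:3]`. The forecaster thought of a four-center exchange of two sigma bonds in one move, and it reasoned that such an exchange should be intrinsically costly.

I read the atoms myself before going on. C2 bears two methyl groups and the hydroxyl oxygen O3, and it is joined to C9. C9 and C4 share a three-membered ring with the ring oxygen. C4 bears one methyl group. C2-O3 breaks. C9-C4 breaks. C2-C4 forms. C9-O3 forms. The ring oxygen keeps both its carbons, so C2, C4, that oxygen and C9 close a four-membered ring. C9 ends up bearing two oxygens. At the transition state, the reacting atoms C2, O3, C9 and C4 form a ring of four atoms.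

The forecaster reasoned that the migrating groups would have to pass a geometry with both old bonds partly broken. It argued that overlap should be poor at C9, which would lose a carbon and gain an oxygen at once. The forecaster thought the two methyl groups on C2 would help somewhat. The forecaster judged that this help would not remove the cost. The forecaster assumed a weak driving force and a symmetric exchange of bond types. The saddle point should then sit midway between the two ends, as a central transition state. Both breaking bonds should be stretched past their normal lengths and still unsevered. The forecaster reasoned that C9-C4 should be the longer of the two because a carbon-carbon bond would begin longer.

Now the calculation. I check the saddle point: it carries a single imaginary frequency of 924i cm-1. What moves in that mode? Of the stretching of the four forming and breaking bonds in the imaginary mode, C9-O3 makes up 47%. Of the stretching of the four forming and breaking bonds in the imaginary mode, C9-C4 makes up 40%. Of the stretching of the four forming and breaking bonds in the imaginary mode, C2-O3 makes up 10%. Of the stretching of the four forming and breaking bonds in the imaginary mode, C2-C4 makes up 3%.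

I take the breaking carbon-carbon bond now. The calculation has C9-C4 measuring 1.47 Å at the reactant end of the path and C9-C4 measuring 1.83 Å at the transition state. The forecast of 2.05 Å for C9-C4 was 0.22 Å too long.

On to the breaking carbon-oxygen bond. The optimised structures have C2-O3 measuring 1.43 Å at the reactant end of the path and C2-O3 measuring 2.17 Å at the transition state. The forecast of 1.95 Å for C2-O3 was 0.22 Å too short.

The two new bonds are next. For the new carbon-carbon bond I have C2-C4 measuring 2.42 Å and C2-C4 measuring 1.56 Å at the product end of the path. For the new carbon-oxygen bond I have C9-O3 measuring 1.87 Å at the transition state and C9-O3 measuring 1.38 Å at the product end of the path.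

Distances are settled, so I move to electrons. By bond order is meant the Wiberg bond order in the IAO basis, by charge the IAO charge, at B3LYP-D3(BJ)/def2-SVP. The breaking pair shows a C9-C4 bond order of 0.38 at the transition state and a C2-O3 bond order of 0.27. The forming pair shows a C2-C4 bond order of 0.25 and a C9-O3 bond order of 0.37. I convert these to progress. C9-C4 has covered 62% of the way to its product bond order, and C2-O3 has covered 75% of the way to its product bond order. C2-C4 has covered 26% of the way to its product bond order, and C9-O3 has covered 35% of the way to its product bond order. On average the four forming and breaking bonds stand at 49% of their change in bond order. The blind forecast that the transition state would be central holds: the saddle point is central. Along the path the bonds change in one stage, and along the path C2-O3 changes before C9-O3.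

Charges come next, each atom beside itself. For the hydroxyl oxygen I set -0.54 e on O3 at the reactant end of the path beside -0.70 e on O3 at the transition state. For the carbon that receives it I set 0.05 e on C9 at the reactant end of the path beside 0.23 e on C9 at the transition state.

The energy remains. Barriers are counted from the minimum at the reactant end of the path; unless something else is named they are given in electronic energy, in the gas phase, at ωB97M-V/def2-TZVP//B3LYP-D3(BJ)/def2-SVP. Between the two ends the calculation gives a -7.3 kcal/mol reaction energy in electronic energy between the minima at the two ends of the path at ωB97M-V/def2-TZVP//B3LYP-D3(BJ)/def2-SVP in the gas phase. The computed climb is a barrier in electronic energy above the minimum at the reactant end of the path at ωB97M-V/def2-TZVP//B3LYP-D3(BJ)/def2-SVP in the gas phase that comes to 97.9 kcal/mol. The blind forecast of 47.0 kcal/mol for the barrier in electronic energy above the minimum at the reactant end of the path at ωB97M-V/def2-TZVP//B3LYP-D3(BJ)/def2-SVP in the gas phase was 50.9 kcal/mol too low.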